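The step is drawn as `[CH:4]#[N+:9][CH2-:3].Clc1cccc(C[C:8]#[CH:6])c1>>Clc1cccc(C[C:8]2=[CH:6][CH2:3][N:9]=[CH:4]2)c1`. On the left, C3 is a methylene end drawn as a carbanion, bonded to N9, a nitrogen drawn as a cation. N9 is also bonded to C4, a carbon that bears one hydrogen. In the second molecule, C6 is the terminal alkyne carbon and bears one hydrogen. Its partner in the triple bond C8-C6 is C8, which bears a methylene group, and that group leads to a benzene ring with a chlorine atom in the meta position.

Reading across the arrow, C4 has to bond to C8 and C3 has to bond to C6, and C4-C8 and C3-C6 are the two bonds that form. The molecule on the right holds a five-membered ring. In it, C8-C6 is drawn as a double bond, C4-N9 has also dropped from a triple to a double bond, C8 still bears the methylene group, C6 and C4 each still bear a hydrogen, and N9 keeps C3 and C4 as neighbours. The step drawn here, read from left to right, is a 1,3-dipolar cycloaddition of a nitrile ylide to an alkyne.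

What the drawing leaves open is the place of the transition state on the path and the order in which the two new bonds change. The setting, unless another is named: electronic energy, B3LYP-D3(BJ)/def2-SVP, the gas phase, with a barrier measured from the complex of the two partners. By bond order is meant the Wiberg bond order in the IAO basis.

Where does the transition state lie? The transition state is reached at 26% of the stretch of the path in which the bonds change. The atoms to look at there are C4 and C8, then C3 and C6. At 26% of the stretch of the path in which the bonds change, the electronic energy at B3LYP-D3(BJ)/def2-SVP in the gas phase is 11.9 kcal/mol above the complex of the two partners, with C4-C8 at 2.44 Å (bond order 0.21), C3-C6 at 2.45 Å (0.22).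

How high is the climb? The calculation finds a barrier of 11.9 kcal/mol above the complex of the two partners, in electronic energy at B3LYP-D3(BJ)/def2-SVP in the gas phase. Right beside it stands a barrier of 12.8 kcal/mol above the complex of the two partners, in electronic energy at ωB97M-V/def2-TZVP//B3LYP-D3(BJ)/def2-SVP in the gas phase.

Is this transition state early or late? Early or late is judged here by the bond orders: on average the two forming bonds have come 20% of their way at the transition state (early under 40%, late over 60%), which makes it early; the place on the way, in per cent of the stretch, is a second measure.

Now C4-C8 and C3-C6 themselves: do they change together, or one after the other? Along the path C3-C6 and C4-C8 change together. Which of the two has come further at the transition state? At the transition state, C3-C6 and C4-C8 are about equally far along. And where on the stretch has each made half of its change? C3-C6 has made half of its change by 47% of the stretch of the path in which the bonds change. C4-C8 has made half of its change by 51% of that stretch. The path runs in one stage.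

Look next at C3 and C4, the two carbons of the first molecule that take on the new bonds. At 98% of the stretch of the path in which the bonds change, the electronic energy at B3LYP-D3(BJ)/def2-SVP in the gas phase is 74.3 kcal/mol below the complex of the two partners, with C4-C8 at 1.59 Å (bond order 1.01), C3-C6 at 1.64 Å (0.98).

The path goes on beyond the point at 98% of that stretch: the energy there is still 12.1 kcal/mol above the minimum at the product end of the path. The step carries a -86.4 kcal/mol reaction energy between the minima at the two ends of the path, in electronic energy at B3LYP-D3(BJ)/def2-SVP in the gas phase.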